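`N#Cc1ccc([N:9]=[N+:7]=[N-:3])cc1.C/[CH:2]=[CH:1]/OC(F)(F)F`

We start with what stands on the board. In the azide, N9 carries a benzene ring with a cyano group para to it, and N3 is the bare end of the chain. In the alkene, C1 carries a trifluoromethoxy group and C2 carries a methyl group. Here is the whole step as drawn: `N#Cc1ccc([N:9]=[N+:7]=[N-:3])cc1.C/[CH:2]=[CH:1]/OC(F)(F)F>>C[C@H:2]1[N:9](c2ccc(C#N)cc2)[N:7]=[N:3][C@@H:1]1OC(F)(F)F`. We see N9-C2 form and N3-C1 form, while C2-C1 and N9-N7 each drop to a single bond, and the product has a ring of five atoms.

As drawn, from left to right, this step is a 1,3-dipolar cycloaddition of an azide to an alkene.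

From the structures alone, what would we look for? The forecaster reasoned that the cyano group would pull electron density from the azide. It expected the oxygen on C1 to donate only weakly to the alkene. The forecaster thought the methyl group on C2 would add a little donation. The forecaster argued that this push-pull match should lower the barrier somewhat. For the overall energy, the forecaster reasoned that two pi bonds would be traded for two new sigma bonds to nitrogen. It expected the nitrogen-nitrogen double bond of the ring to repay part of what the azide gives up. A clearly exothermic step should be the result.

Let us fix our convention now: unless something else is named, an energy here is an electronic energy at ωB97M-V/def2-TZVP on geometries from B3LYP-D3(BJ)/def2-SVP in the gas phase and a barrier is counted from the separated molecules. The saddle point stands at a 23.4 kcal/mol barrier at ωB97M-V/def2-TZVP//B3LYP-D3(BJ)/def2-SVP in the gas phase, in electronic energy, above the separated molecules. The blind forecast of 19.0 kcal/mol for the barrier in electronic energy above the separated molecules at ωB97M-V/def2-TZVP//B3LYP-D3(BJ)/def2-SVP in the gas phase came out 4.4 kcal/mol too low.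

Now we keep the structures and change the method: one set of structures, the saddle point and the minima on both sides as optimised at B3LYP-D3(BJ)/def2-SVP, gives a barrier in electronic energy above the separated molecules in the gas phase of 16.2 kcal/mol at B3LYP-D3(BJ)/def2-SVP, 19.7 kcal/mol at M06-2X/6-31G(d), 20.5 kcal/mol at PBE0-D3(BJ)/def2-TZVP, 22.0 kcal/mol at ωB97X-D/6-311+G(d,p) and 23.4 kcal/mol at ωB97M-V/def2-TZVP. We can take the shifts one at a time. From B3LYP-D3(BJ)/def2-SVP to M06-2X/6-31G(d)//B3LYP-D3(BJ)/def2-SVP the barrier, counted from the separated molecules, rises by 3.5 kcal/mol; both barriers are in electronic energy in the gas phase. Next, from B3LYP-D3(BJ)/def2-SVP to PBE0-D3(BJ)/def2-TZVP//B3LYP-D3(BJ)/def2-SVP the barrier, counted from the separated molecules, rises by 4.3 kcal/mol; both barriers are in electronic energy in the gas phase. Then, from B3LYP-D3(BJ)/def2-SVP to ωB97X-D/6-311+G(d,p)//B3LYP-D3(BJ)/def2-SVP the barrier, counted from the separated molecules, rises by 5.8 kcal/mol; both barriers are in electronic energy in the gas phase.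

One last variation remains. Going from the gas phase to a conductor-like polarizable continuum model of toluene at B3LYP-D3(BJ)/def2-SVP, in electronic energy, moves the barrier, counted from the separated molecules, by 0.2 kcal/mol: the two values count as about the same. Staying with that solvent, going from the gas phase to the SMD (solvation model based on density) continuum model of toluene at B3LYP-D3(BJ)/def2-SVP, in electronic energy, lowers the barrier, counted from the separated molecules, by 1.1 kcal/mol. Turning to the other solvent, going from the gas phase to a conductor-like polarizable continuum model of acetonitrile at B3LYP-D3(BJ)/def2-SVP, in electronic energy, moves the barrier, counted from the separated molecules, by 0.3 kcal/mol: the two values count as about the same. Our final case is this one: going from the gas phase to the SMD (solvation model based on density) continuum model of acetonitrile at B3LYP-D3(BJ)/def2-SVP, in electronic energy, lowers the barrier, counted from the separated molecules, by 1.3 kcal/mol.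

Where does the step lead? The blind forecast of -27.0 kcal/mol for the reaction energy in electronic energy between the separate, relaxed molecules of the two sides at ωB97M-V/def2-TZVP//B3LYP-D3(BJ)/def2-SVP in the gas phase came out 4.4 kcal/mol too high. We find a -31.4 kcal/mol reaction energy at ωB97M-V/def2-TZVP//B3LYP-D3(BJ)/def2-SVP in the gas phase, in electronic energy, between the separate, relaxed molecules of the two sides. The path ends with a -25.3 kcal/mol reaction energy at ωB97M-V/def2-TZVP//B3LYP-D3(BJ)/def2-SVP in the gas phase, in electronic energy, between the minima at the two ends of the path. The geometry method yields a -21.0 kcal/mol reaction energy at B3LYP-D3(BJ)/def2-SVP in the gas phase, in electronic energy, between the minima at the two ends of the path.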